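`CO[C:4](C)=[C:9]=O.FC(F)(F)c1cccc([CH:3]=[O:6])c1>>CO[C@:4]1(C)[C:9](=O)[O:6][C@H:3]1c1cccc(C(F)(F)F)c1`

`CO[C:4](C)=[C:9]=O.FC(F)[CH:3]=[O:6]>>CO[C@@:4]1(C)[C:9](=O)[O:6][C@@H:3]1C(F)F`

The pair shown is made of two reactions of a single class: from left to right as drawn, a [2+2] cycloaddition of a ketene with a carbonyl compound to a beta-lactone each time.

One change separates the two: C3 carries a 3-(trifluoromethyl)phenyl group in the 3-(trifluoromethyl)phenyl member and a difluoromethyl group in the difluoromethyl member. Left-hand side, for each member: two molecules. One is the ketene, the same in both, with C4 carrying a methoxy group and a methyl group and double-bonded to C9. The other is an aldehyde, with C3 double-bonded to O6 and carrying one hydrogen and the varied group. Right-hand side, for each member: one molecule, a beta-lactone with a four-membered ring. That ring runs C4, C9, O6, C3. Two bonds are new on this side: C4-C3 and C9-O6. C4-C9 drops to a single bond, and C3-O6 drops to a single bond. Note for later: the varied group stands directly on C3 on both sides, on an atom whose bonds change. On the left, C3 is the aldehyde carbon; on the right, it is a ring carbon bonded to O6 and C4. In the 3-(trifluoromethyl)phenyl member, C3 is bonded to a carbon of the benzene ring, and the trifluoromethyl group stands further off, at the meta position of that ring. In the difluoromethyl member, the carbon with the two fluorines is bonded straight to C3.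

Which member has the lower, that is the more negative, reaction energy is said only for differences above 1.0 kcal/mol; the reaction energies compared are electronic ones, for the gas phase; either member's reaction energy is a difference between the separate, relaxed molecules of the two sides: right-hand side less left-hand side; the structures of reactants and products were optimised once, at B3LYP-D3(BJ)/def2-SVP, and both levels use them.

The reaction energies at M06-2X/def2-TZVP are -39.7 kcal/mol (the 3-(trifluoromethyl)phenyl member) and -45.9 kcal/mol (the difluoromethyl member), so that the difluoromethyl member lies 6.2 kcal/mol lower.

The 3-(trifluoromethyl)phenyl member's reaction energy at ωB97M-V/def2-TZVP amounts to -42.1 kcal/mol, the difluoromethyl member's to -47.6 kcal/mol: a difference of 5.5 kcal/mol, and the difluoromethyl member lies lower.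

The difference, the difluoromethyl member's reaction energy less the 3-(trifluoromethyl)phenyl member's, is what a formal exchange would cost or give: the difluoromethyl member's reaction forwards together with the 3-(trifluoromethyl)phenyl member's backwards.

The 3-(trifluoromethyl)phenyl member's reaction energy shifts by -2.4 kcal/mol between M06-2X/def2-TZVP and ωB97M-V/def2-TZVP; the difluoromethyl member's shifts by -1.7 kcal/mol; the difference was -6.2 kcal/mol and becomes -5.5 kcal/mol: a change of 0.7 kcal/mol.

The count for this class covers 461 pairs built from 357 reactions: the median shift of a reaction energy is 1.6 kcal/mol in size, the median change of a difference 0.3 kcal/mol; eight in ten differences change by 0.5 kcal/mol or less; for the 388 pairs that can be ranked at M06-2X/def2-TZVP, the ranking at ωB97M-V/def2-TZVP is the same in 384, reversed in none and too close to call in 4; this pair was itself counted.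

If a further pair from the class is to be judged, the difference at ωB97M-V/def2-TZVP can be put equal to the one at M06-2X/def2-TZVP, a rule that is off by 0.5 kcal/mol or less eight times out of ten; in 384 of the 388 ranked pairs the lower member stays the same; single reaction energies are shifted at least twice as much, 1.6 kcal/mol against 0.3 kcal/mol in the median; the accuracy of either level is not what these counts test.

Held against that rule, this pair's difference changes by 0.7 kcal/mol, outside the rule's 0.5 kcal/mol; the ranking is the same both times: the difluoromethyl member lies lower at M06-2X/def2-TZVP and at ωB97M-V/def2-TZVP.

How often such an estimate holds was counted on some computed cases of the class; for further cases it may hold less often.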